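`CO[C:5](=[CH2:8])[O:2][CH2:1]/[CH:4]=[CH:3]/c1ccccc1F`

C5 carries a methoxy group and O2, and it stands double-bonded to the methylene end C8. O2 is tied through C1 to the alkene carbons C4 and C3, and C3 carries an ortho-fluorophenyl group. The step as drawn is `CO[C:5](=[CH2:8])[O:2][CH2:1]/[CH:4]=[CH:3]/c1ccccc1F>>CO[C:5]([CH2:8][C@H:3](c1ccccc1F)[CH:4]=[CH2:1])=[O:2]`. As drawn, from left to right, this step is a Claisen-type [3,3]-sigmatropic rearrangement of an allyl vinyl or allyl aryl ether, sulfide or amine. C8-C3 forms and O2-C1 breaks. C5-O2 rises to a double bond, and C1-C4 rises to a double bond. C8-C5 drops to a single bond, and C4-C3 drops to a single bond. The drawn product holds an ester group at C5 and a terminal vinyl group made of C4 and C1. The six atoms C8, C5, O2, C1, C4 and C3 make up the ring of the transition state, and its shape is a boat.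

The forecaster reasoned that the methoxy group on C5 would push electron density toward C8 and help the forming bond to C3. It reasoned that the aryl group on C3 would give up part of its conjugation with the C4-C3 double bond, which should raise the barrier. The forecaster judged that a boat would cost energy over a chair through eclipsing along the forming and breaking bonds and a flagpole interaction at the central carbons C4 and C5. The forecaster expected a gain from making the ester carbonyl. It thought that lost aryl conjugation and the change from an internal to a terminal alkene would offset part of that gain. The step as a whole was expected to run clearly downhill.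

From here on, unless something else is named, an energy here is an electronic energy at ωB97M-V/def2-TZVP on geometries from B3LYP-D3(BJ)/def2-SVP in the gas phase, and a barrier is counted from the reactant at its lowest located minimum. The calculation finds a 25.7 kcal/mol barrier in electronic energy above the reactant at its lowest located minimum at ωB97M-V/def2-TZVP//B3LYP-D3(BJ)/def2-SVP in the gas phase. The blind forecast of 27.0 kcal/mol for the barrier in electronic energy above the reactant at its lowest located minimum at ωB97M-V/def2-TZVP//B3LYP-D3(BJ)/def2-SVP in the gas phase came out 1.3 kcal/mol too high, which counts as a hit.

The next kind of energy brings in the vibrations of the molecule at rest. With this term the saddle point stands at a 24.0 kcal/mol barrier in electronic energy with zero-point energy above the reactant at its lowest located minimum at ωB97M-V/def2-TZVP//B3LYP-D3(BJ)/def2-SVP in the gas phase. The enthalpy of activation is the heat content of the transition state minus that of the reactant, with zero-point and thermal energy counted in both. This kind of energy gives a 23.8 kcal/mol barrier in enthalpy above the reactant at its lowest located minimum at ωB97M-V/def2-TZVP//B3LYP-D3(BJ)/def2-SVP in the gas phase. At the geometry level, going from electronic energy to enthalpy at B3LYP-D3(BJ)/def2-SVP in the gas phase lowers the barrier, counted from the reactant at its lowest located minimum, by 1.9 kcal/mol. Free energy in the harmonic treatment comes to a 24.8 kcal/mol barrier in free energy (harmonic, 1 atm) above the reactant at its lowest located minimum at ωB97M-V/def2-TZVP//B3LYP-D3(BJ)/def2-SVP in the gas phase. The treatment of low modes gives a 24.4 kcal/mol barrier in free energy (low modes after Grimme, 1 atm) above the reactant at its lowest located minimum at ωB97M-V/def2-TZVP//B3LYP-D3(BJ)/def2-SVP in the gas phase. Going from electronic energy to free energy (low modes after Grimme, 1 atm) at B3LYP-D3(BJ)/def2-SVP in the gas phase lowers the barrier, counted from the reactant at its lowest located minimum, by 1.3 kcal/mol. The other standard state yields a 24.8 kcal/mol barrier in free energy (harmonic, 1 M) above the reactant at its lowest located minimum at ωB97M-V/def2-TZVP//B3LYP-D3(BJ)/def2-SVP in the gas phase. With low modes treated as well, it yields a 24.4 kcal/mol barrier in free energy (low modes after Grimme, 1 M) above the reactant at its lowest located minimum at ωB97M-V/def2-TZVP//B3LYP-D3(BJ)/def2-SVP in the gas phase.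

The count can also start elsewhere. The minimum at the reactant end of the path is a starting point of its own, and from there the climb is a 23.8 kcal/mol barrier in electronic energy above the minimum at the reactant end of the path at ωB97M-V/def2-TZVP//B3LYP-D3(BJ)/def2-SVP in the gas phase.

What remains is where the step leads. The path ends on a -33.3 kcal/mol reaction energy in electronic energy between the minima at the two ends of the path at B3LYP-D3(BJ)/def2-SVP in the gas phase. The calculation also has a -34.9 kcal/mol reaction energy in electronic energy between the minima at the two ends of the path at ωB97M-V/def2-TZVP//B3LYP-D3(BJ)/def2-SVP in the gas phase. The two sides show a -33.0 kcal/mol reaction energy in electronic energy between the separate, relaxed molecules of the two sides at ωB97M-V/def2-TZVP//B3LYP-D3(BJ)/def2-SVP in the gas phase. The blind forecast of -19.0 kcal/mol for the reaction energy in electronic energy between the separate, relaxed molecules of the two sides at ωB97M-V/def2-TZVP//B3LYP-D3(BJ)/def2-SVP in the gas phase came out 14.0 kcal/mol too high.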